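`COC(=O)[C:5]1=[C:6](C(F)(F)F)[C@@H:2]2CC[C@H:3]1[C:1]2=[O:4]`

Take the structures as drawn, class, and begin with the groups. C5 carries the ester group, C6 carries the trifluoromethyl group, and C5 and C6 are joined by a double bond. Next to C6 stands C2, next to C5 stands C3, and each of these two ring carbons bears one hydrogen. A chain of two methylene groups links C2 and C3. That closes a six-membered ring, and the ketone bridges it: C1 is bonded to C2 and to C3, and it holds O4.

Here is the step, with labels on the reacting atoms: `COC(=O)[C:5]1=[C:6](C(F)(F)F)[C@@H:2]2CC[C@H:3]1[C:1]2=[O:4]>>COC(=O)[C:5]1=[CH:3]CC[CH:2]=[C:6]1C(F)(F)F.[C-:1]#[O+:4]`. As drawn, from left to right, this step is a cheletropic loss of carbon monoxide from a cyclic ketone to a diene.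

Now read the bonds off the drawing. C2-C1 breaks and C3-C1 breaks. C2-C6 rises to a double bond, C5-C3 rises to a double bond, C1-O4 rises to a triple bond, and C6-C5 drops to a single bond. You can write the new ring for yourself: C3, C5, C6 and C2 make up a chain of four carbons with a double bond at each end and a single bond in the middle, and the ester and trifluoromethyl groups stay on the two inner carbons. C1 and O4 leave as a molecule of their own.

Two conventions come in at this point. Energies are given in electronic energy at B3LYP-D3(BJ)/def2-SVP in the gas phase, unless something else is named, and a barrier is counted from the minimum at the reactant end of the path. Also, the bond orders are of Wiberg's kind, in the IAO basis and the charges are IAO charges.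

Take C2-C1 and C3-C1, the two bonds to C1, and follow them along the path. At 24% of the stretch of the path in which the bonds change the electronic energy at B3LYP-D3(BJ)/def2-SVP in the gas phase is 21.4 kcal/mol above the minimum at the reactant end of the path, with C2-C1 at 1.92 Å (bond order 0.64), C3-C1 at 1.74 Å (0.76).

Where does the transition state lie? The transition state lies at 51% of the stretch of the path in which the bonds change. How high does it stand? The climb comes out as a barrier of 32.2 kcal/mol in electronic energy above the minimum at the reactant end of the path at B3LYP-D3(BJ)/def2-SVP in the gas phase. Beside that figure stands a barrier of 34.8 kcal/mol in electronic energy above the minimum at the reactant end of the path at ωB97M-V/def2-TZVP//B3LYP-D3(BJ)/def2-SVP in the gas phase. How far have the two breaking bonds come at that saddle point? The two breaking bonds have made 58% of their change in bond order at the transition state, on average: by that measure (under 40% early, over 60% late) it is central; where it lies on the way, in per cent of the stretch, is another measure. The path runs in one stage.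

Go on now to the far side of the saddle point and look again at C2-C1 and C3-C1. At 73% of the stretch of the path in which the bonds change the electronic energy at B3LYP-D3(BJ)/def2-SVP in the gas phase is 26.9 kcal/mol above the minimum at the reactant end of the path, with C2-C1 at 2.40 Å (bond order 0.14), C3-C1 at 2.30 Å (0.18). The point at 73% of that stretch is not the path's end: its energy stands 21.0 kcal/mol above the minimum at the product end of the path. For the whole step, the calculation finds a reaction energy in electronic energy between the minima at the two ends of the path at B3LYP-D3(BJ)/def2-SVP in the gas phase that comes to 5.9 kcal/mol.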